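`[OH:3][CH3:7].[H]/[N:6]=[N:5]/N=C`

How high is the barrier for this step, and how far does the number differ from one level of theory to the next?

Begin with the bonds. H7-N5 and H3-N6 have to form, and C7-H7 and O3-H3 have to break. Look at the two molecules as drawn. In `[CH3:7][OH:3]`, C7 carries H7 and O3 carries H3. In `[H]/[N:6]=[N:5]/N=C`, N5 and N6 are joined by a double bond. So H7 passes from carbon to N5, and H3 passes from oxygen to N6.

Two further bonds change in the same step. C7-O3 rises to a double bond, which leaves `[CH2:7]=[O:3]`. N5-N6 drops to a single bond, which leaves `C=N[NH:5][NH2:6]`. Now walk around the reacting atoms: C7, H7, N5, N6, H3, O3. At the saddle point these six atoms form a ring.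

That saddle point and the minima on both sides were optimised at B3LYP-D3(BJ)/def2-SVP. Every other level we meet here is a single point on those geometries. Two questions are open. How high does the saddle point stand above the separated molecules? Does the whole step release energy or cost it?

The level is B3LYP-D3(BJ)/def2-SVP in the gas phase and the energies are given in electronic energy, unless something else is named; a barrier is counted from the separated molecules. For the saddle point, the calculation gives a barrier in electronic energy above the separated molecules at B3LYP-D3(BJ)/def2-SVP in the gas phase that comes to 25.0 kcal/mol. The step as a whole comes out with a reaction energy of -4.7 kcal/mol in electronic energy between the separate, relaxed molecules of the two sides at B3LYP-D3(BJ)/def2-SVP in the gas phase.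

Now a third question: what do the other levels give for these same structures? Take the closest name next, B3LYP/def2-SVP, which leaves the dispersion term out. Here the saddle point has a barrier in electronic energy above the separated molecules at B3LYP/def2-SVP//B3LYP-D3(BJ)/def2-SVP in the gas phase that comes to 29.2 kcal/mol. For the whole step, this single point yields a reaction energy of -4.0 kcal/mol in electronic energy between the separate, relaxed molecules of the two sides at B3LYP/def2-SVP//B3LYP-D3(BJ)/def2-SVP in the gas phase. In the calculation, at B3LYP-D3(BJ)/def2-SVP, in electronic energy, the D3(BJ) dispersion term lowers the barrier, counted from the separated molecules, by 4.2 kcal/mol.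

One level remains. The saddle point now comes out with a barrier in electronic energy above the separated molecules at M06-2X/def2-TZVP//B3LYP-D3(BJ)/def2-SVP in the gas phase that comes to 38.9 kcal/mol. The whole step has a reaction energy of -1.3 kcal/mol in electronic energy between the separate, relaxed molecules of the two sides at M06-2X/def2-TZVP//B3LYP-D3(BJ)/def2-SVP in the gas phase. Set beside the level of the geometries, the computed shift is this: going from B3LYP-D3(BJ)/def2-SVP to M06-2X/def2-TZVP//B3LYP-D3(BJ)/def2-SVP, in electronic energy in the gas phase, raises the barrier, counted from the separated molecules, by 13.9 kcal/mol.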